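In `[N-:2]=[N+:8]=[O:7].Fc1cccc([C:3]#[CH:1])c1>>Fc1cccc(-[c:3]2[n:2][n:8][o:7][cH:1]2)c1`, the groups on the reacting atoms can be read straight from the drawing. The alkyne carbon C3 carries the fluorine-substituted benzene ring, with the fluorine in the meta position, while the terminal alkyne carbon C1 carries a single hydrogen. The other partner is an unbranched chain of three atoms: N2 at one end with a formal negative charge, N8 in the middle with a formal positive charge, and O7 at the other end.

The step drawn here, read from left to right, is a 1,3-dipolar cycloaddition of nitrous oxide to an alkyne.

Two bonds form, N2-C3 and O7-C1, so the product holds a ring of five atoms, in which the aryl-bearing carbon C3 stands next to nitrogen and the hydrogen-bearing carbon C1 next to oxygen. At the saddle point of this step, the reacting atoms form a ring of five atoms. That saddle point and the minima on both sides were optimised at B3LYP-D3(BJ)/def2-SVP; M06-2X/6-31G(d) and ωB97X-D/def2-TZVP enter as single points on those geometries.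

Two questions stay open. How high is the barrier of this step at the level of the geometry? And how far does the number differ when the same structures are taken to the other two levels? Unless something else is named, barriers are counted from the separated molecules and given in electronic energy, in the gas phase, at B3LYP-D3(BJ)/def2-SVP.

The shifts come first. In electronic energy in the gas phase, the change from B3LYP-D3(BJ)/def2-SVP to M06-2X/6-31G(d)//B3LYP-D3(BJ)/def2-SVP raises the barrier, counted from the separated molecules, by 3.6 kcal/mol. For the remaining level, in electronic energy in the gas phase, the change from B3LYP-D3(BJ)/def2-SVP to ωB97X-D/def2-TZVP//B3LYP-D3(BJ)/def2-SVP raises the barrier, counted from the separated molecules, by 8.4 kcal/mol. Now the barriers themselves, with the level of the geometry at the head of the list. The barrier in electronic energy above the separated molecules in the gas phase, always with the saddle point and the minima on both sides as optimised at B3LYP-D3(BJ)/def2-SVP, comes to 24.5 kcal/mol at B3LYP-D3(BJ)/def2-SVP, 28.1 kcal/mol at M06-2X/6-31G(d) and 32.9 kcal/mol at ωB97X-D/def2-TZVP.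

The step as a whole remains: what energy separates its two sides? The calculation arrives at a reaction energy that comes to -44.6 kcal/mol between the separate, relaxed molecules of the two sides, in electronic energy at B3LYP-D3(BJ)/def2-SVP in the gas phase. Next comes a reaction energy that comes to -51.1 kcal/mol between the separate, relaxed molecules of the two sides, in electronic energy at M06-2X/6-31G(d)//B3LYP-D3(BJ)/def2-SVP in the gas phase. The third value is a reaction energy that comes to -42.4 kcal/mol between the separate, relaxed molecules of the two sides, in electronic energy at ωB97X-D/def2-TZVP//B3LYP-D3(BJ)/def2-SVP in the gas phase.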